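Let us put on the board what the forecaster could see, and what not. It could see the structures, the bonds that change, the level and the medium. It saw no energy, no length and no bond order from the calculation.

The reactant is `[NH2:3]/[CH:5]=[N:8]\[CH2:7][OH:4]`. N3 is an amino nitrogen that carries H3. C5 is drawn with a double bond to N8. C7 hangs on N8 and carries H7 and the hydroxyl oxygen O4. The products are `[H]/[N:3]=[CH:5]/[N:8]=[CH:7]\[OH:4]` and `[H][H]`. Reading the drawing, N3-H3 breaks, C7-H7 breaks, and H3-H7 forms. Along the chain, N3-C5 rises to a double bond, C5-N8 drops to a single bond, and C7-N8 rises to a double bond.

Now the forecast. The forecaster pictured the two hydrogens leaving in one cyclic movement of electrons, and it expected no intermediate on the way. The forecaster reasoned that the oxygen lone pair on C7 would steady a positive character growing at that carbon as its hydrogen leaves. The forecaster thought the conjugated product chain would supply only a limited driving force, so the cyclic arrangement should carry the cost of breaking two strong sigma bonds. The forecaster judged thermal loss of dihydrogen from an open chain to be intrinsically costly, and it guessed the barrier accordingly. For the geometry it expected the bond from carbon to hydrogen to be stretched beyond its normal length, and it expected the bond from nitrogen to hydrogen to be stretched somewhat less. The forecaster assumed the two old bonds would be partly broken while the new one would be largely made, and it guessed a central transition state.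

We turn to the calculation and begin with the geometry. Six of the seven named atoms, H3, N3, C5, N8, C7 and H7, form a ring at the saddle point, and O4 stands outside it. As for the course of the path, the path has a single stage. We start on the carbon side, where the optimised structures have C7-H7 at 1.12 Å at the reactant end of the path and C7-H7 at 1.63 Å at the transition state. The forecast of 1.45 Å for C7-H7 was 0.18 Å too short. On the nitrogen side we find N3-H3 at 1.02 Å at the reactant end of the path and N3-H3 at 1.43 Å at the transition state. For this second length, the forecast of 1.35 Å for N3-H3 was 0.08 Å too short, which counts as a hit. Between the two hydrogens the saddle point shows H3-H7 at 0.96 Å, and the free molecule ends with H3-H7 at 0.76 Å at the product end of the path.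

Next we ask what the climb costs. A word on conventions: the level is B3LYP-D3(BJ)/def2-SVP in the gas phase and the energies are given in electronic energy, unless something else is named; a barrier is counted from the minimum at the reactant end of the path. The computed path has a barrier of 45.0 kcal/mol in electronic energy above the minimum at the reactant end of the path at B3LYP-D3(BJ)/def2-SVP in the gas phase. The blind forecast of 65.0 kcal/mol for the barrier in electronic energy above the minimum at the reactant end of the path at B3LYP-D3(BJ)/def2-SVP in the gas phase was 20.0 kcal/mol too high. The two ends of the path are linked by a reaction energy in electronic energy between the minima at the two ends of the path at B3LYP-D3(BJ)/def2-SVP in the gas phase that comes to 9.8 kcal/mol.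

What remains is how far the bonds have come at the saddle point. Throughout, bond orders are Wiberg bond orders in the IAO basis and charges are IAO charges. For the two bonds that break, C7-H7 has covered 64% of the way to its product bond order at the transition state, and N3-H3 has covered 57% of the way to its product bond order. For the new bond, H3-H7 has covered 49% of the way to its product bond order. By this measure it trails both breaking bonds and falls short of the forecaster's guess that it would be largely made. Over the set, the three forming and breaking bonds have made 57% of their change in bond order on average. On the position of the saddle point along the path, the blind forecast that the transition state would be central holds: the saddle point is central.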